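The bonds to be made in `[CH:2]#[N+:3][O-:1].C/[CH:8]=[N:9]/C>>C[C@@H:8]1[O:1][N:3]=[CH:2][N:9]1C` are C2-N9 and O1-C8, and the bonds to give up order are C2-N3, which drops to a double bond, and N9-C8, which drops to a single bond. As drawn, from left to right, this step is a 1,3-dipolar cycloaddition of a nitrile oxide to an imine. The nitrile oxide is `[CH:2]#[N+:3][O-:1]`, a molecule of four atoms. Its carbon, C2, carries one hydrogen and a triple bond to N3. N3 bears the formal positive charge and is joined to O1, which bears the formal negative charge. C2 and O1 are therefore the two ends of a chain of three heavy atoms, and these two ends are the atoms that take up the new bonds. The imine is `C/[CH:8]=[N:9]/C`, a neutral open-chain molecule. C8 bears one hydrogen and a methyl group, N9 bears a methyl group, and the two methyl groups stand on opposite sides of the double bond as drawn. The pairing as drawn joins the carbon end of the chain, C2, to the nitrogen of the imine, N9, and the oxygen end, O1, to the carbon of the imine, C8. The product `C[C@@H:8]1[O:1][N:3]=[CH:2][N:9]1C` holds a new ring of five atoms, and the formal charges of the nitrile oxide are gone from it. In that ring C2 bears its hydrogen and N9 its methyl group, while C8 bears a hydrogen, a methyl group, O1 and N9, four different substituents, and is drawn as one of its two mirror-image forms.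
The geometries come from B3LYP-D3(BJ)/def2-SVP; the barriers, electronic energies in the gas phase, count from the separated molecules. From B3LYP-D3(BJ)/def2-SVP to ωB97M-V/def2-TZVP this step's barrier goes from 9.1 kcal/mol to 13.0 kcal/mol: by +3.9 kcal/mol. The class's own record, 50 steps computed alike: a median move of +4.3 kcal/mol, eight of ten from +3.3 kcal/mol to +5.4 kcal/mol: this step lies inside that span. For a next step of this class computed alike: add the class's median to the barrier at B3LYP-D3(BJ)/def2-SVP and allow for 1.1 kcal/mol: in eight of ten or more of these steps the sum lay that near the barrier at ωB97M-V/def2-TZVP. On this step itself 9.1 kcal/mol with the median added gives 13.4 kcal/mol, 0.4 kcal/mol from the 13.0 kcal/mol at ωB97M-V/def2-TZVP: within that allowance; without the median added the miss is 3.9 kcal/mol; this step is one of the 50 steps counted.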